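The bonds that have to break are named by the drawn reaction `COC(=O)[C:5]1=[C:6](c2cccc(C#N)c2)[N:3](C)[C:10](=[O:8])[C:2]1=[O:9]>>COC(=O)[C:5](/[C:6](c1cccc(C#N)c1)=[N:3]/C)=[C:2]=[O:9].[C-:10]#[O+:8]`: N3-C10 and C10-C2. As drawn, from left to right, this step is a loss of carbon monoxide from a pyrrole-2,3-dione to an imidoylketene. The reactant is one molecule with a five-membered ring built from N3, C10, C2, C5 and C6. N3 is a ring nitrogen that carries a methyl group and binds C6 and C10. C10 bears the carbonyl oxygen O8 and C2 bears the carbonyl oxygen O9, which places two carbonyl groups side by side in the ring, joined by the C10-C2 bond. C5 and C6 share the carbon-carbon double bond of the ring; C5 carries a methyl ester group, and C6 carries a phenyl ring with a cyano group in the meta position. The two bonds that break share C10. C10 and O8 make up the carbon monoxide of the product side, where C10-O8 rises to a triple bond, with a formal negative charge drawn on C10 and a formal positive charge on O8. The other four ring atoms, N3, C6, C5 and C2, form an open chain in the second product. N3-C6 rises to a double bond, giving an imine with the methyl group on N3 and the aryl ring on C6. C5-C6 drops to a single bond. C2-C5 rises to a double bond, and this gives the ketene unit, in which C2 bears O9 and C5 bears the ester group and C6. The two barriers told here count from the reactant at its lowest located minimum; in this class one molecule passes through the saddle point; all at B3LYP-D3(BJ)/def2-SVP, geometries and harmonic frequencies too, as an ideal gas at 298.15 K and 1 atm. Three terms lead from the electronic barrier to the free energy of activation: zero-point energy, thermal enthalpy, and minus the temperature times the entropy, each as a change. For this step the calculation gives 44.9 kcal/mol in electronic energy and 40.6 kcal/mol in free energy: its correction is -4.3 kcal/mol. -1.6 kcal/mol is the entropy term by itself: translation and nearly all rotation of the single molecule carry through to the saddle point unchanged. Over 220 counted steps of the class: a median correction of -4.9 kcal/mol, -5.5 kcal/mol to -4.2 kcal/mol for four in five; this step's correction lies inside that range. With 4.9 kcal/mol taken off, the electronic barrier met the barrier in free energy within 0.7 kcal/mol in at least four of five counted steps; the same serves for a further step of the class. For this step the median correction gives 40.0 kcal/mol, the computed barrier 40.6 kcal/mol: a gap of 0.6 kcal/mol, inside the margin.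

How often such an estimate holds was counted on some computed cases of the class; for further cases it may hold less often.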